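The forecaster in this case could see the structures of the reactants and products, the bonds that change, the level, the medium and what was asked; it could see no number of the calculation. The step as drawn is `c1(-c2c[c:7]([O-:1])c([N+]([O-])=O)cc2)c(n2cc(Br)ccc2n1)NC1CCCC1.Fc1ccc(cc1)[CH2:3][Br:9]>>c1c([N+](=O)[O-])[c:7]([O:1][CH2:3]c2ccc(F)cc2)cc(-c2nc3n(c2NC2CCCC2)cc(cc3)Br)c1.[Br-:9]`. As drawn, the step is a halide displacement at carbon by an aryloxide. In the reactants, O1 is the negatively charged oxygen of the substrate, bonded to the ring carbon C7, and C3 is the methylene carbon of the fluorobenzyl bromide, bonded to Br9. In the products, O1 is bonded to both C7 and C3, and Br9 stands alone as bromide. One bond forms, O1-C3, and one breaks, C3-Br9.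

The forecaster pictured O1 attacking C3 from behind in one concerted step. It reasoned that a bare oxyanion would normally react very easily. In the forecaster's view this one would be tamed. The nitro group beside O1 should draw the charge strongly into itself. The forecaster mistakenly expected some further delocalisation from the fused ring system, which sits meta to O1 and cannot take up the charge by resonance, and went on to infer that O1 should be a soft, weakly basic nucleophile. The nitro group was thought to add electrostatic repulsion towards the leaving bromide. From the other side, the benzylic carbon would be open to attack and its adjacent ring should stabilise the transition state. Bromide should be an excellent leaving group, and the para fluorine should have little net effect. The forecaster concluded that the barrier should lie above that of a bare alkoxide. The forecaster judged the reaction to be only moderately exothermic, because a well-delocalised charge would be given up and bromide would be left bare. The transition state should therefore be fairly central, with the carbon-bromine bond stretched and the carbon-oxygen bond partly formed.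

The height of the barrier is the first question. Behind both energies and geometries stands the neural network potential OrbMol v2. In what follows, values are gas-phase free energy (298 K, 1 atm, Grimme's treatment of low modes), counted from the complex of the two partners, save where noted. The calculation finds a 17.4 kcal/mol barrier for this step. The blind forecast of 12.0 kcal/mol for the barrier proved 5.4 kcal/mol too low. The barrier is that of one initial conformer.

The geometry of the saddle point comes next. GFN2-xTB provided the Wiberg bond orders and the charges. The saddle point shows O1-C3 with a bond order of 0.37 at the saddle and C3-Br9 with a bond order of 0.37, with C7-O1 with a bond order of 1.32. The same structure has an angle O1-C3-Br9 of 164° in the transition state. The substrate has given up charge at the saddle point, and the fluorobenzyl bromide has taken up charge at the saddle point.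

The new bond to oxygen is the next thing to measure. The optimised geometries give O1-C3 at 1.44 Å at the path's end and O1-C3 at 1.93 Å at the saddle. The forecast of 2.02 Å for O1-C3 lay 0.09 Å too long. What remains is the carbon-bromine bond. The calculation yields a C3-Br9 distance of 1.99 Å at the path's start and C3-Br9 at 2.63 Å in the transition structure. The forecast of 2.38 Å for C3-Br9 was 0.25 Å too short. The potential approximates ωB97M-V in def2-TZVPD.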